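The bonds to be made and broken in `C/[N:3]=[C:8](\N)[CH2:4][N:6]=O>>C[N:3]([N:6]=O)[C:8](N)=[CH2:4]` are N6-N3 and C4-N6: what does that do to the atoms around them?

Sorted by what happens to the bonds, this step stands with steps that start from one molecule, from a public data set, recomputed at one level, in which likewise a nitrogen-nitrogen bond forms, a carbon-nitrogen bond breaks, a carbon-carbon single bond becomes a double bond and a carbon-nitrogen double bond becomes a single bond. For the class it counts which bonds change and which of them share an atom, nothing else in the molecule; no member has more than 9 non-hydrogen atoms.

The reactant `C/[N:3]=[C:8](\N)[CH2:4][N:6]=O` is an open chain of seven non-hydrogen atoms. At its centre stands C8, which bears an amino group, a double bond to N3 and a single bond to the methylene carbon C4. N3 carries a methyl group. C4 carries two hydrogens and a nitroso group, attached through its nitrogen N6, which has a double bond to oxygen. N6 and N3 are linked through C4 and C8, three bonds apart, and no direct bond joins them. C4-N6 breaks, which removes the nitroso group from carbon. N6-N3 forms, which places that group on the nitrogen at the far end of the chain. C4-C8 rises to a double bond. C8-N3 drops to a single bond. At the saddle point N3, C8, C4 and N6 form a ring of four atoms. In the product `[CH2:4]=[C:8](N)[N:3](C)[N:6]=O`, N3 has three single bonds, to the methyl carbon, to C8 and to N6, and C4 is a terminal methylene carbon with its new double bond to C8, the carbon that bears the amino group.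

Measured from the minimum at the reactant end of the path, the two barriers share one level, B3LYP-D3(BJ)/def2-SVP, which also gave geometries and harmonic frequencies; the gas counts as ideal, 1 atm, 298.15 K; in this class one molecule passes through the saddle point. Zero-point energy, thermal enthalpy and entropy all change on the way up; the first two changes, and minus the temperature times the third, make the electronic barrier a free energy of activation. In electronic energy the barrier is 27.4 kcal/mol, in free energy 26.3 kcal/mol: this step's correction comes to -1.1 kcal/mol. 56 steps counted for the class: a median correction of -1.5 kcal/mol, four in five between -2.5 kcal/mol and -0.6 kcal/mol; this step's correction lies inside that range. With only the electronic barrier of a further step in hand: take off 1.5 kcal/mol, keep 1.0 kcal/mol as margin; at least four of five counted steps lay inside. Here: 25.9 kcal/mol with the median correction, 26.3 kcal/mol by the calculation: 0.4 kcal/mol apart, inside the margin. This step's electronic barrier is better taken from ωB97M-V/def2-TZVP, which on the same geometries gives 38.2 kcal/mol.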